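Reading the drawing, reacting atoms first: in the tetrazine `COC(=O)[c:3]1[n:11][n:4][cH:1][n:8][n:2]1`, ring carbon C3 carries the methyl ester group and ring carbon C1 carries a hydrogen; in bromoacetylene `[CH:6]#[C:9]Br`, C9 carries the bromine and C6 carries a hydrogen. Each ring carbon has two ring nitrogens as neighbours: N2 and N11 on C3, N4 and N8 on C1. The whole step as drawn is `COC(=O)[c:3]1[n:11][n:4][cH:1][n:8][n:2]1.Br[C:9]#[CH:6]>>COC(=O)[C@:3]12[N:11]=[N:4][C@H:1]([N:8]=[N:2]1)[C:9](Br)=[CH:6]2`. As drawn, from left to right, this step is a Diels-Alder reaction of an azine with an alkyne.

The product, `COC(=O)[C@:3]12[CH:6]=[C:9](Br)[C@H:1]([N:4]=[N:11]1)[N:8]=[N:2]2`, is one bicyclic molecule with C3 and C1 as its bridgeheads, linked by three two-atom bridges: N11-N4, N2-N8 and C6-C9. Two bonds are new: C3-C6 forms and C1-C9 forms. Nothing is drawn as breaking. The bromine-bearing C9 is now bonded to C1, the carbon with the hydrogen, and C6 is bonded to C3, the carbon with the ester group. On the old ring, C3-N2, C3-N11, N8-C1 and N4-C1 each drop to a single bond, while N2-N8 and N11-N4 each rise to a double bond. C6-C9, a triple bond in bromoacetylene, is a double bond in the product.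

The two levels differ in how the energy is computed, not in the structures: the geometries are those of B3LYP-D3(BJ)/def2-SVP; by reaction energy is meant the difference between the separate, relaxed molecules of the two sides; the energies are electronic, in the gas phase. At B3LYP/def2-SVP this step's reaction energy is -40.9 kcal/mol; at B3LYP-D3(BJ)/def2-SVP it is -49.0 kcal/mol, a shift of -8.1 kcal/mol. Over 182 counted steps of this class, the same change of level shifts the reaction energy by -8.8 kcal/mol in the median, by -11.0 kcal/mol to -6.9 kcal/mol in eight of ten; this step, one of those counted, lies inside that span. As to a further step of the class, the class's rule gives that step's reaction energy at B3LYP-D3(BJ)/def2-SVP as the one at B3LYP/def2-SVP less 8.8 kcal/mol; 2.2 kcal/mol is the margin (how far that span reaches from its median); what the margin covers is the shift's spread among the counted steps, not the error of either level. Worked on this step, -40.9 kcal/mol less 8.8 kcal/mol makes -49.7 kcal/mol; the calculation at B3LYP-D3(BJ)/def2-SVP has -49.0 kcal/mol; the two values lie 0.7 kcal/mol apart, inside the margin; taken over unchanged, the value at B3LYP/def2-SVP would lie 8.1 kcal/mol from the one at B3LYP-D3(BJ)/def2-SVP.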